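`CO[C:4]([O:3][CH2:9][C:6](c1ccc([N+](=O)[O-])cc1)=[CH2:8])=[S:1]`

Bonds to make and break: S1-C8 has to form and O3-C9 has to break, in `CO[C:4]([O:3][CH2:9][C:6](c1ccc([N+](=O)[O-])cc1)=[CH2:8])=[S:1]>>CO[C:4](=[O:3])[S:1][CH2:8][C:6](c1ccc([N+](=O)[O-])cc1)=[CH2:9]`.

The step drawn here, read from left to right, is a [3,3] rearrangement of an O-allylic thiono compound to the S-allylic thiolo compound, drawn as one step.

Left side, note to self. The reactant, `[CH2:8]=[C:6]([CH2:9][O:3][C:4](=[S:1])OC)c1ccc([N+](=O)[O-])cc1`, is the thiono compound: S1 is double-bonded to C4, and O3 is singly bonded to C4 and carries the methylene carbon C9. C9 is attached to C6, which is double-bonded to the terminal methylene carbon C8.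

Right side. The product, `[CH2:9]=[C:6]([CH2:8][S:1][C:4](=[O:3])OC)c1ccc([N+](=O)[O-])cc1`, is the thiolo compound: S1 is singly bonded to both C4 and C8, O3 is the carbonyl oxygen on C4, and C6 is double-bonded to C9, which is now the terminal methylene carbon.

Each side is one molecule, and the two are isomers. Watch the labels here: the oxygen-bearing methylene on the left is C9 and the sulfur-bearing methylene on the right is C8, two different carbons with C6 between them.

Drawn bond orders change as well. C4-O3 rises to a double bond, and S1-C4 drops to a single bond. C9-C6 rises to a double bond, and C6-C8 drops to a single bond.

The substituents, for the record: the methoxy group sits on C4 and the para-nitrophenyl group sits on C6, with its nitro group para to C6 on the benzene ring.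

Throughout this class one molecule becomes another; the geometries, the harmonic frequencies and the energies all come from one level, B3LYP-D3(BJ)/def2-SVP in the gas phase; both reaction energies are differences between the reactant and the product, each at its lowest located minimum, product side less reactant side.

This step's reaction energy is -15.3 kcal/mol in electronic energy and -16.1 kcal/mol with zero-point energy: a correction of -0.8 kcal/mol.

With the count of molecules unchanged no vibration is won from free motion or lost to it; each vibration holds zero-point energy even at absolute zero, and the correction comes from how stiff the vibrations are on either side.

Across all classes, over 14,077 computed steps in which one molecule becomes another (none larger than 26 non-hydrogen atoms), the median of the corrections is 0.0 kcal/mol and four in five fall between -0.9 kcal/mol and +1.8 kcal/mol; without a class to go by, the estimate is the electronic reaction energy itself, give or take 1.8 kcal/mol.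

Within the class, over 344 counted steps, the correction has its median at -0.8 kcal/mol; -1.0 kcal/mol to -0.7 kcal/mol holds four of five; this step's own correction lies inside that range.

The class's rule gives a further step's reaction energy with zero-point energy as its electronic reaction energy less 0.8 kcal/mol, give or take 0.2 kcal/mol, as far as that range reaches from the median; both margins are on the correction between the two kinds of energy, neither on the level's own error.

On this step the coarser rule adds nothing: -15.3 kcal/mol against -16.1 kcal/mol computed, 0.8 kcal/mol apart, inside the coarser rule's margin of 1.8 kcal/mol.

The class's rule on this step: -15.3 kcal/mol less 0.8 kcal/mol gives -16.1 kcal/mol, which is the computed value to the tenth; here the class's rule comes nearer.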